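Which bonds have to be made and broken in `C/[N+:8]([CH2-:4])=[CH:5]/[C:9](C)=O.C=CC[CH:6]=[CH2:2]>>C=CC[C@@H:6]1[CH2:4][N:8](C)[C@@H:5]([C:9](C)=O)[CH2:2]1`? As drawn, from left to right, this step is a 1,3-dipolar cycloaddition of an azomethine ylide to an alkene. Two bonds form, C5-C2 and C4-C6, and none breaks, while C2-C6 and C5-N8 each drop to a single bond. The ylide `[CH2-:4]/[N+:8](C)=[CH:5]\[C:9](C)=O` offers a chain of three atoms: C4, N8 and C5. C4 is a methylene end with a formal negative charge. N8 bears a methyl group and the formal positive charge, and a double bond joins it to C5. C5 bears one hydrogen and an acetyl group, attached through C9. The diene `C=CC[CH:6]=[CH2:2]` has two terminal double bonds, and the one that reacts joins the methylene carbon C2 to C6, which carries the allyl group. C5-C2 links the acetyl-bearing end of the ylide to that methylene carbon, and C4-C6 links the ylide's methylene end to the allyl-bearing carbon. The product `C=CC[C@H:6]1[CH2:2][C@H:5]([C:9](C)=O)[N:8](C)[CH2:4]1` is a pyrrolidine with a new five-membered ring of C2, C5, N8, C4 and C6: neutral N8 bears the methyl group, C5 the acetyl group and C6 the allyl group. Geometries from B3LYP-D3(BJ)/def2-SVP; on them electronic energies in the gas phase, barriers from the separated molecules. The path computed for this step runs through the endo saddle point, though the exo one is lower in energy. At B3LYP-D3(BJ)/def2-SVP this step's barrier is 2.9 kcal/mol, at ωB97M-V/def2-TZVP 7.0 kcal/mol: a move by +4.1 kcal/mol. In its class the 170 steps computed alike have a median move of +3.7 kcal/mol; the middle eight tenths reach from +2.4 kcal/mol to +5.0 kcal/mol: this step lies inside that span. Take what B3LYP-D3(BJ)/def2-SVP gives for the barrier of a next step computed alike, add the class's median, and the result estimates the ωB97M-V/def2-TZVP barrier within an allowance of 1.3 kcal/mol: eight of ten or more of the counted steps lay inside. Left as it stands, this step's 2.9 kcal/mol at B3LYP-D3(BJ)/def2-SVP lies 4.1 kcal/mol from its barrier at ωB97M-V/def2-TZVP; once the median is added the distance is 0.4 kcal/mol (the sum: 6.6 kcal/mol): within the allowance. This step does not belong to the 170 steps counted.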